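Start with what the drawing settles. The 3-cyanophenyl member reacts as `CN=[C:5]=[N:2]C.N#Cc1cccc([C:3](=[O:8])[OH:10])c1>>C/N=[C:5](/[NH:2]C)[O:8][C:3](c1cccc(C#N)c1)=[O:10]`. C5, the central carbon of `C[N:9]=[C:5]=[N:2]C`, takes up O8 of the acid, and H10 passes from O10 to N2. Drawn this way, C5-O8 and N2-H10 form and O10-H10 breaks.

What is changed? The group on the carboxyl carbon C3, and nothing else; the other acid is `[O:8]=[C:3]([OH:10])C1OCCO1`. That group touches none of the three bonds: it sits on C3, next to O8 and O10. In the 1,3-dioxolan-2-yl member the atom bound to C3 is a saturated carbon carrying two ring oxygens. In the 3-cyanophenyl member it is a ring carbon, with the cyano group meta to it.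

From these structures the forecaster reasoned that the acid fragment would be carboxylate-like at the transition state, and that a stronger pull on the carboxyl would help. It judged that the two ring oxygens would pull strongly, and that the meta cyano group would pull more weakly across the distance. It also expected conjugation with the ring to count against the aryl acid. The forecaster concluded that the 1,3-dioxolan-2-yl member would have the lower barrier, and it put a figure on the gap.

Energies are given in electronic energy at ωB97M-V/def2-TZVP//B3LYP-D3(BJ)/def2-SVP in the gas phase, unless something else is named, and a barrier is counted from the separated molecules. On the barriers themselves, the blind forecast that the 1,3-dioxolan-2-yl member would have the lower barrier does not hold: the barrier in electronic energy above the separated molecules at ωB97M-V/def2-TZVP//B3LYP-D3(BJ)/def2-SVP in the gas phase for the 3-cyanophenyl member, 3.8 kcal/mol, is lower than that for the 1,3-dioxolan-2-yl member, 4.9 kcal/mol. The blind forecast of 1.5 kcal/mol for the gap by which the 1,3-dioxolan-2-yl member would lie below the other, both barriers taken in electronic energy above the separated molecules at ωB97M-V/def2-TZVP//B3LYP-D3(BJ)/def2-SVP in the gas phase, came out 2.6 kcal/mol too large. Set side by side, the barrier in electronic energy above the separated molecules at ωB97M-V/def2-TZVP//B3LYP-D3(BJ)/def2-SVP in the gas phase of the 1,3-dioxolan-2-yl member lies 1.1 kcal/mol above that of the 3-cyanophenyl member.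

What has to be known about the transition states? The group sits on C3, next to O10. The bond to ask about next is O10-H10. O10-H10 at the transition state of the 1,3-dioxolan-2-yl member, 1.38 Å, is shorter than that bond at the transition state of the 3-cyanophenyl member, 1.42 Å. And the other two bonds, N2-H10 and C5-O8? The computed structure of the 3-cyanophenyl member has N2-H10 at 1.12 Å and C5-O8 at 2.13 Å and O10-H10 at 1.42 Å at the transition state of the 3-cyanophenyl member, and the 1,3-dioxolan-2-yl member has N2-H10 at 1.14 Å and C5-O8 at 2.13 Å and O10-H10 at 1.38 Å at the transition state of the 1,3-dioxolan-2-yl member.

Distances alone leave open how far each bond has come. The bond orders are of Wiberg's kind, in the IAO basis, at B3LYP-D3(BJ)/def2-SVP. The two members are about the same in the N2-H10 distance, the C5-O8 distance, the mean share of their change in bond order that the three forming and breaking bonds have made and the synchronicity, all at the transition state. Within each member, what is the order of progress? At the transition state of the 3-cyanophenyl member, N2-H10 is further along than C5-O8, and at the transition state of the 3-cyanophenyl member, O10-H10 and N2-H10 are about equally far along. At the transition state of the 1,3-dioxolan-2-yl member, C5-O8 is less advanced than N2-H10, and at the transition state of the 1,3-dioxolan-2-yl member, O10-H10 and N2-H10 are about equally far along. Where on the path does the saddle point stand? In the calculation, the transition state is central in both members.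

Where does the step end? The reaction energy in electronic energy between the separate, relaxed molecules of the two sides at ωB97M-V/def2-TZVP//B3LYP-D3(BJ)/def2-SVP in the gas phase for the 3-cyanophenyl member, -18.5 kcal/mol, and that for the 1,3-dioxolan-2-yl member, -19.1 kcal/mol, are about the same.

And what does the level used for the geometries give? The barrier in electronic energy above the separated molecules at B3LYP-D3(BJ)/def2-SVP in the gas phase for the 3-cyanophenyl member, -1.7 kcal/mol, and that for the 1,3-dioxolan-2-yl member, -0.9 kcal/mol, are about the same.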